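`C1CCC([C@H:9]([O:7][CH:3]=[CH2:4])[CH:2]=[CH2:1])C1>>C1CCC(/[CH:9]=[CH:2]\[CH2:1][CH2:4][CH:3]=[O:7])C1`

`c1cc([C@@H:9]([O:7][CH:3]=[CH2:4])[CH:2]=[CH2:1])ccn1>>c1cc(/[CH:9]=[CH:2]\[CH2:1][CH2:4][CH:3]=[O:7])ccn1`

One class holds both reactions shown: taken from left to right as drawn, either one is a Claisen-type [3,3]-sigmatropic rearrangement of an allyl vinyl or allyl aryl ether, sulfide or amine.

The single change between the two structures is the group on C9: the cyclopentyl member carries a saturated ring of five carbons there, and the 4-pyridyl member carries a six-membered ring containing one nitrogen, joined through the ring carbon opposite that nitrogen. On the left-hand side of each reaction stands an ether, in which O7 links C9 to a vinyl group made up of C3 and C4, while C9 also bears a second vinyl group made up of C2 and C1. On the right-hand side stands an open-chain aldehyde with C3 as its carbonyl carbon, and its carbon chain reads C3, C4, C1, C2, C9. The same bonds change in both reactions. The right-hand side has the new bond C4-C1, and O7-C9 is lost. C3-O7 rises to a double bond, and so does C9-C2. C4-C3 drops to a single bond, and so does C2-C1. The varied group sits on C9 on both sides, directly on an atom whose bonds change: C9 bears O7 on the left-hand side and is an alkene carbon on the right-hand side.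

Only the kind of energy changes; level and medium stay B3LYP-D3(BJ)/def2-SVP and the gas phase; neither kind of energy has structures of its own: structures and harmonic frequencies are those of B3LYP-D3(BJ)/def2-SVP; lower means further towards the negative; at 1.0 kcal/mol or less apart, two reaction energies are too close to call; both reaction energies are defined alike: the difference between the reactant and the product, each at its lowest located minimum, with the left-hand side subtracted; zero-point correction means adding, for each molecule, the energy that its harmonic vibrations keep at absolute zero. The cyclopentyl member has a reaction energy of -17.6 kcal/mol in electronic energy, the 4-pyridyl member one of -18.9 kcal/mol: the 4-pyridyl member is lower in reaction energy by 1.3 kcal/mol. In the zero-point-corrected energy the reaction energy of the cyclopentyl member is -17.3 kcal/mol and that of the 4-pyridyl member -18.8 kcal/mol: a difference of 1.5 kcal/mol, and the 4-pyridyl member lies lower. The difference, the 4-pyridyl member's reaction energy less the cyclopentyl member's, is what a formal exchange would cost or give: the 4-pyridyl member's reaction forwards together with the cyclopentyl member's backwards. Between electronic energy and the zero-point-corrected energy the shifts in reaction energy are +0.3 kcal/mol for the cyclopentyl member, +0.1 kcal/mol for the 4-pyridyl member; with its sign, the difference is -1.3 kcal/mol before and -1.5 kcal/mol after the change, 0.2 kcal/mol apart. The count for this class covers 1,477 pairs built from 1,515 reactions: this change of the kind of energy shifts a reaction energy by 0.4 kcal/mol and the difference within a pair by 0.2 kcal/mol, median sizes; in eight pairs out of ten the difference changes by at most 0.4 kcal/mol; of 1,083 pairs with a lower member in electronic energy, that member is still the lower in the zero-point-corrected energy in 1,047, the other one in none, and the call is too close in 36; that count includes this pair. On a further pair from this class, the difference in electronic energy is kept as the estimate in the zero-point-corrected energy, with 0.4 kcal/mol either way covering eight cases out of ten; in 1,047 of the 1,083 ranked pairs the lower member stays the same; for a single reaction energy the median shift is 0.4 kcal/mol, two times the difference's 0.2 kcal/mol or more; the 0.4 kcal/mol reflects how the differences scatter, not how accurate the harmonic treatment is. Carried over unchanged, this pair's difference would be off by 0.2 kcal/mol, within the 0.4 kcal/mol allowed; and the 4-pyridyl member keeps the lower reaction energy from electronic energy to the zero-point-corrected energy.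

How often such an estimate holds was counted on some computed cases of the class; for further cases it may hold less often.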